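Faced with `[CH2:4]1N(C(OCC)=O)CCC[C@@H]1C(=O)Nc1ccc(c(c1)F)Cl.O=C1c2c(C(=O)[N:7]1[O:8])cccc2>>C1N([CH:4][C@@H](C(Nc2cc(c(cc2)Cl)F)=O)CC1)C(OCC)=O.c1cccc2c1C(=O)[N:7](C2=O)[OH:8]`, the forecaster thought of the phthalimide oxyl as an electrophilic radical. Read left to right, the step is a hydrogen atom transfer to the phthalimide N-oxyl radical. The forecaster was given the structures, the bonds that change, the method and the questions, and no number. In the substrate, C4 is a carbon of the six-membered ring, bonded to the carbamate nitrogen and to the ring carbon that bears the amide carbonyl. As drawn, C4-H4 breaks and H4-O8 forms, which leaves a carbon radical at C4 and a hydroxyl group on N7.

The forecaster reasoned that the nitrogen lone pair should help a radical developing at C4. It thought the carbamate carbonyl should tie up that pair in part. The forecaster judged that the neighbouring amide carbonyl should slightly disfavour charge transfer to the oxyl. It reasoned that the forming oxygen-hydrogen bond should be weak for its kind because the delocalised oxyl radical should be stabilised. The forecaster concluded that the breaking bond should be somewhat stronger than the forming one. It expected a slightly late transition state. The forecaster expected the carbon-hydrogen bond to be stretched and the hydrogen to lie nearer the oxygen in absolute distance. For the barrier, it took as its base the intrinsic barrier that an oxyl radical should have with an activated carbon-hydrogen bond. The forecaster expected the cost of the step to add to that base. Some binding between the partners would also be lost as the oxygen turned toward C4, and that loss should add a further share.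

Both geometries and energies come from OrbMol v2, which is a neural network potential. The potential imitates ωB97M-V with def2-TZVPD. Each electronic energy holds a correction from a small network taught on like steps at the potential's target DFT level. Wherever an energy appears below, numbers mean gas-phase electronic energy, measured from the complex of both partners.

Two reference lengths frame the geometry, a C4-H4 distance of 1.09 Å at the start of the path and an H4-O8 distance of 0.98 Å at the product end. The optimised transition state has C4-H4 measuring 1.31 Å. The forecast of 1.31 Å for C4-H4 turned out right to the printed digit. On the forming side, the same structure has H4-O8 of length 1.24 Å in the transition state. The forecast of 1.22 Å for H4-O8 proved 0.02 Å too short. Beside these bonds stands N7-O8 of the radical partner, with N7-O8 at 1.25 Å at the reactant end of the path, an N7-O8 distance of 1.33 Å at the saddle point and an N7-O8 distance of 1.36 Å at the product end of the path.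

The energies come next. The step as drawn carries a 13.1 kcal/mol reaction energy from one end of the path to the other, with the products still together as one complex. For the height of the transition state, the calculation gives a barrier of 23.7 kcal/mol. The blind guess of 14.0 kcal/mol for the barrier proved 9.7 kcal/mol too low. The barrier counts from a single conformer and arrangement of the partners, and a lower one is not ruled out. The electronic energies hold no zero-point energy, and a hydrogen moves in this step.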